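`C/[N:5]=[CH:3]/[CH:4]=[CH:7]\[O:8][SiH:1](C)C>>C[N:5](/[CH:3]=[CH:4]\[CH:7]=[O:8])[SiH:1](C)C`

`C[SiH:1](C)[O:8]/[CH:7]=[CH:4]\[CH:3]=[N:5]\c1ccc(C#N)cc1>>C[SiH:1](C)[N:5](c1ccc(C#N)cc1)/[CH:3]=[CH:4]\[CH:7]=[O:8]`

The two reactions drawn here belong to one class: read from left to right, each is a 1,5-shift of a silyl group from oxygen to nitrogen.

The methyl member and the 4-cyanophenyl member differ at a single position, the group on N5. In the methyl member this group is a methyl group; in the 4-cyanophenyl member it is a benzene ring joined to N5 through one ring carbon, with a cyano group on the ring carbon opposite that junction. Each reactant is an open chain of five atoms, O8, C7, C4, C3 and N5, with double bonds drawn between C4 and C7 and between N5 and C3. O8 is thus the oxygen of a silyl enol ether and N5 the nitrogen of an imine. Si1 stands on O8 and carries one hydrogen and two methyl groups. In both reactions N5-Si1 forms and O8-Si1 breaks, so Si1 passes from one end of the chain to the other. Along the chain, N5-C3 drops to a single bond, C3-C4 rises to a double bond, C4-C7 drops to a single bond and C7-O8 rises to a double bond. The varied group stands directly on N5, an atom that gains a bond; the remaining ring atoms and the cyano group of the 4-cyanophenyl member lie beyond it, outside the reacting chain. Each product is an aldehyde with C7 as its carbonyl carbon, and its N5 carries Si1, C3 and the varied group.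

Electronic energy and the level B3LYP-D3(BJ)/def2-SVP apply to every barrier here; the two barriers have the same kind of zero: the reactant at its lowest located minimum; the geometries come from the gas phase for both media; gaps of 1.0 kcal/mol or less are left uncalled.

In the gas phase the calculation gives 3.6 kcal/mol for the methyl member and 8.4 kcal/mol for the 4-cyanophenyl member; between the two lies a gap of 4.8 kcal/mol, the methyl member being the lower.

In a conductor-like polarizable continuum model of toluene, the methyl member has a barrier of 2.7 kcal/mol and the 4-cyanophenyl member one of 7.7 kcal/mol; the methyl member's is the lower by 5.0 kcal/mol.

Between the gas phase and the conductor-like model of toluene the two barriers move by -0.9 kcal/mol (the methyl member) and -0.7 kcal/mol (the 4-cyanophenyl member); the gap, the 4-cyanophenyl member's barrier less the methyl member's, goes from +4.8 kcal/mol to +5.0 kcal/mol: a move of 0.2 kcal/mol.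

With 64 pairs of 57 reactions of this class counted, a gap moves by 0.8 kcal/mol in the median where a barrier moves by 0.6 kcal/mol (sizes alone), and by 1.3 kcal/mol or less in eight pairs of ten; of the 38 pairs whose gap is called in the gas phase, the order in the conductor-like model of toluene is the same in 32, the reverse in none and too close to call in 6; this pair is among those counted.

Should a further pair of this class come up, the gap in the conductor-like model of toluene is estimated as the gap in the gas phase, plus or minus 1.3 kcal/mol in eight cases of ten; a barrier's own median move, 0.6 kcal/mol, does not exceed a gap's 0.8 kcal/mol; these numbers leave aside how near the continuum model comes to the truth.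

Here the gap moves by 0.2 kcal/mol, which is within the allowance of 1.3 kcal/mol; the pair's order holds: the methyl member has the lower barrier in the gas phase and in the conductor-like model of toluene.

How often such an estimate holds was counted on some computed cases of the class; for further cases it may hold less often.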